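Problem. Take the rearrangement `C/[C:9](C[NH:5][CH2:6]N)=[N:2]/O>>C[C@@:9]1([N:2](O)[CH2:6]N)C[NH:5]1`, in which one molecule gives one molecule. What follows is electronic energy at B3LYP-D3/TZVP in the gas phase wherever nothing else is named, with each barrier counted from the reactant as the data set optimised it on its own. The energies are the RGD1 data set's own, at B3LYP-D3/TZVP; the set assigned the saddle point to this reaction with a trained classifier and reports no path followed from it at a DFT level; bond orders and charges are ours, at B3LYP-D3(BJ)/def2-SVP on the data set's geometries. How high is the barrier, and what is the reaction energy?

Solution. What has to be known before any energy is asked for? The bonds that change. In the reactant, C9 carries a methyl group, a methylene group and a double bond to N2, and N2 bears a hydroxyl group. The methylene group on C9 is bonded to N5, and N5 is bonded to C6, a methylene carbon that also holds an amino group. In the product, N5 is bonded to C9, and with the methylene carbon between them these atoms make a ring of three. So N5-C9 forms. In the product C6 is bonded to N2, so C6-N2 forms, and C6-N5 breaks. C9-N2 drops to a single bond. The aminomethyl group has changed its place from one nitrogen to the other.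

What kind of transition state does that give? The reacting atoms N5, C9, N2 and C6 form a ring of four atoms. Where does C6 stand between its two nitrogen atoms at the saddle point, and how close is N5 to C9? The calculation gives 1.55 Å for N5-C9 and 2.71 Å for C6-N2 and 2.59 Å for C6-N5 at the transition state.

Distances alone do not say how much bonding there is. A measure is needed: the bond orders are of Wiberg's kind, in the IAO basis and the charges are IAO charges, at B3LYP-D3(BJ)/def2-SVP on the data set's geometries. How far has each of the three bonds come? On the ring closure, N5-C9 has made 83% of its change in bond order at the transition state. On the two bonds of C6, C6-N5 has made 87% of its change in bond order, and C6-N2 has made 24% of its change in bond order. What remains between C9 and N2? The calculation gives a bond order of 1.15 for C9-N2. How evenly are the changes shared out? The calculation gives a synchronicity of 0.68 at the transition state, and this is a late transition state.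

Is there charge on the carbon that sits between the two nitrogen atoms? The calculation puts -0.05 e on C6 at the transition state, with -0.43 e on N2 and -0.47 e on N5.

Now the energies. How high is the saddle point? The calculation gives a barrier in electronic energy at B3LYP-D3/TZVP in the gas phase (above the reactant as the data set optimised it on its own) that comes to 81.6 kcal/mol. How do the two sides compare? The calculation gives a 24.7 kcal/mol reaction energy in electronic energy at B3LYP-D3/TZVP in the gas phase (between the molecules of the two sides, each as the data set optimised it on its own). And what does the way back cost? For that direction the calculation gives a 56.9 kcal/mol reverse barrier in electronic energy at B3LYP-D3/TZVP in the gas phase (above the product as the data set optimised it on its own).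

Answer: a barrier of 81.6 kcal/mol in electronic energy at B3LYP-D3/TZVP in the gas phase (above the reactant as the data set optimised it on its own); a reaction energy of 24.7 kcal/mol in electronic energy at B3LYP-D3/TZVP in the gas phase (between the molecules of the two sides, each as the data set optimised it on its own).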